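Which groups sit on the atoms that take part in `c1ccc([C:5]([CH:3]=[C:10]=[O:1])=[O:7])cc1.c1csc([CH:2]=[O:6])c1>>c1ccc([C:5]2=[CH:3][C:10](=[O:1])[O:6][C@H:2](c3cccs3)[O:7]2)cc1`? In the left-hand molecule, C5 carries a phenyl ring and a double bond to its oxygen, O7. C3 bears one hydrogen and links C5 to C10. C10 stands between two double bonds, one to C3 and one to O1, and this makes the molecule a benzoylketene. In the thiophene aldehyde, C2 carries one hydrogen, a double bond to O6 and the thiophene ring, attached at the ring carbon next to sulfur.

Which atom of one molecule meets which atom of the other? The drawn product settles this. O6 of the aldehyde group is now bonded to C10, and O7 of the benzoylketene is now bonded to C2. The product therefore holds a ring of six atoms: C5, C3, C10, O6, C2 and O7. Two bonds form, and none is drawn as breaking.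

What becomes of the bonds already present? C5-C3 rises to a double bond inside the ring. O7-C5 drops to a single bond, C3-C10 drops to a single bond, and C2-O6 drops to a single bond. C10 is now a ring carbonyl carbon that bears O1 and stands between C3 and O6. C2 now bears its hydrogen, the thiophene ring and the two ring oxygens, and it is drawn as a stereocentre of one configuration.

How high is the saddle point on the way from the complex of the two partners to this ring?

Each number in a solvent rests on single points at the gas-phase geometries, in electronic energy at B3LYP-D3(BJ)/def2-SVP, and is set against the gas phase; the barrier is counted from the complex of the two partners; up to 0.5 kcal/mol counts as about the same. The calculation finds a barrier of 9.3 kcal/mol in the gas phase for this ring closure.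

In the conductor-like model acetonitrile raises the barrier by 1.4 kcal/mol and toluene raises it by 0.7 kcal/mol. In SMD acetonitrile raises the barrier by 0.8 kcal/mol and toluene lowers it by 0.2 kcal/mol: the second counts as about the same as in the gas phase. The two continuum models part most for toluene: SMD gives a barrier 0.9 kcal/mol lower than the conductor-like model.

By charge is meant the IAO charge. The labelled atoms are the carbons C5, C3 and C10 and the oxygens O7 and O1 of the benzoylketene, with C2 and O6 of the aldehyde group; at them O7-C2 forms, C10-O6 forms, C5-C3 rises to a double bond, O7-C5, C3-C10 and C2-O6 each drop to a single bond, and O1-C10 is drawn double on both sides. At the transition state the labelled atoms bear about as much charge, signs aside, as at the reactant end of the path. Of every 100 steps computed alike whose labelled atoms bear about as much charge, signs aside, at the transition state, acetonitrile in the conductor-like model lowers the barrier in 46, leaves it about the same in 36 and raises it in 18: this step is one of the 18 with the higher barrier; in SMD acetonitrile raises this step's barrier.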